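`C[C:1](=[O:6])[N-:3][N+:7]#[C:8]c1ccoc1`

Straight off the drawing: an acetyl group sits on N3, with its methyl on C1, and a furan ring, joined through one of its beta carbons, sits on C8: `C[C:1](=[O:6])[N-:3][N+:7]#[C:8]c1ccoc1>>C[c:1]1[o:6][c:8](-c2ccoc2)[n:7][n:3]1`.

The step drawn here, read from left to right, is a ring closure of an N-acyl nitrile imine to a 1,3,4-oxadiazole.

The reactant, `C[C:1](=[O:6])[N-:3][N+:7]#[C:8]c1ccoc1`, is open-chain apart from its furan ring, with two formal charges that cancel, minus on N3 and plus on N7. Its reacting chain runs O6, C1, N3, N7, C8, five atoms with O6 and C8 at the two ends. O6 is the carbonyl oxygen, double-bonded to C1, and C8 is triple-bonded to N7. The product, `Cc1nnc(-c2ccoc2)o1`, is a neutral molecule with a five-membered ring of two nitrogens, two carbons and one oxygen, and the drawing gives it no formal charges. Both sides hold the same atoms, one molecule to each side.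

One bond is new on the product side: C8-O6 forms, joining the two ends of the chain and closing the ring. As drawn, no bond is gone outright; the rest of the change lies in bond orders. C1-O6 drops to a single bond, N3-C1 rises to a double bond, and C8-N7 drops to a double bond. O6, a carbonyl oxygen on the left, is a ring oxygen on the right, bonded to both C1 and C8. C8 has two heavy neighbours on the left and three on the right, the new one being O6.

Both reaction energies are differences between the reactant and the product, each at its lowest located minimum, product side less reactant side; a single level serves throughout, B3LYP-D3(BJ)/def2-SVP in the gas phase, for geometries and harmonic frequencies too; in this class one molecule becomes another. A correction of +2.0 kcal/mol leads from this step's reaction energy of -33.4 kcal/mol in electronic energy to -31.4 kcal/mol with zero-point energy. Every vibration keeps some energy even at absolute zero, its zero-point energy; no molecule is gained or lost here, so the correction reflects stiffer or softer vibrations, not more or fewer of them. Leaving the class aside and counting all 14,077 computed steps in which one molecule becomes another, none larger than 26 non-hydrogen atoms, the median of the corrections is 0.0 kcal/mol and four in five fall between -0.9 kcal/mol and +1.8 kcal/mol; without a class to go by, the estimate is the electronic reaction energy itself, give or take 1.8 kcal/mol. +1.6 kcal/mol is the median correction of 134 counted steps of this one class; four in five of them lie from +1.5 kcal/mol to +1.9 kcal/mol; the step told here stands over that range. The finer rule puts the reaction energy with zero-point energy of a further step of the class at its electronic reaction energy plus 1.6 kcal/mol, margin 0.3 kcal/mol (how far that range reaches from its median); both margins are on the correction between the two kinds of energy, neither on the level's own error. Worked on this step, the rule by the count of molecules keeps -33.4 kcal/mol; computed: -31.4 kcal/mol; 2.0 kcal/mol apart, outside the count's margin of 1.8 kcal/mol. The class's rule on this step: -33.4 kcal/mol plus 1.6 kcal/mol gives -31.8 kcal/mol, 0.4 kcal/mol from the computed -31.4 kcal/mol, outside the class's margin of 0.3 kcal/mol; here the class's rule comes nearer. On the same geometries the more reliable ωB97M-V/def2-TZVP gives this step an electronic reaction energy of -42.6 kcal/mol.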